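In `C[S@@:7]([CH2:6][C:5](OC(F)(F)F)=[CH2:2])=[O:3]>>C[S:7][O:3][CH2:2][C:5](OC(F)(F)F)=[CH2:6]`, the bond C2-O3 has to be made and the bond C6-S7 has to be broken. The step drawn here, read from left to right, is a [2,3]-sigmatropic rearrangement of an allylic sulfoxide or selenoxide (the Mislow-Evans type). The reactant, `[CH2:2]=[C:5]([CH2:6][S@:7](C)=[O:3])OC(F)(F)F`, is a sulfoxide. Its sulfur S7 carries a methyl group, the oxygen O3 through a drawn double bond, and the methylene carbon C6, and it is drawn as a stereocentre. C6 is joined to C5, the middle carbon of the allyl unit. C5 bears a trifluoromethoxy group, attached through its oxygen, and is double-bonded to the methylene end C2. The product, `[CH2:6]=[C:5]([CH2:2][O:3][S:7]C)OC(F)(F)F`, is a sulfenate ester. Its sulfur S7 has two neighbours, the methyl carbon and O3, and carries no stereo mark. O3 bridges S7 and C2 through two single bonds, and C2 is now a methylene carbon bearing that oxygen. In the drawing, S7-O3 drops to a single bond and C2-C5 drops to a single bond, while C5-C6 rises to a double bond. C6 is thereby the methylene end of the product, with two hydrogens and no bond to sulfur. All energies are electronic energies in the gas phase; each reaction energy is taken between the reactant and the product, each at its lowest located minimum; both levels are run on one set of geometries, from B3LYP-D3(BJ)/def2-SVP. For this step the calculation gives a reaction energy of -8.2 kcal/mol at B3LYP-D3(BJ)/def2-SVP and of 2.3 kcal/mol at ωB97M-V/def2-TZVP: a shift of +10.5 kcal/mol; the reaction energy's sign turns between the two levels. Over 139 counted steps of this class, the shift has a median of +8.8 kcal/mol, eight of ten from +2.1 kcal/mol to +10.7 kcal/mol; this step, one of those counted, lies inside that span. For a further step of this class, its reaction energy at B3LYP-D3(BJ)/def2-SVP plus 8.8 kcal/mol stands for the one at ωB97M-V/def2-TZVP, usually to within 6.7 kcal/mol, as far as that span reaches from the median; it is the shift's spread that the margin measures: how near either level comes to the true value is another matter. Worked on this step, -8.2 kcal/mol plus 8.8 kcal/mol makes 0.6 kcal/mol, against 2.3 kcal/mol at ωB97M-V/def2-TZVP, 1.7 kcal/mol away, inside the margin.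

How often such an estimate holds was counted on some computed cases of the class; for further cases it may hold less often.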